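I start with the drawing: `F[C:3]F.COC[C:6]1=[CH:8]CCCC1>>COC[C@:6]12CCCC[C@H:8]1[C:3]2(F)F`. C3 carries two fluorine atoms and nothing else. C6 is a ring carbon, and it carries the methoxymethyl group. C8 is its neighbour in the ring, and it carries one hydrogen. C6-C8 is the double bond of the alkene. The ring of the alkene has six members. The product keeps that ring and has a three-membered ring fused to it. I read off what changes: C3-C6 forms, C3-C8 forms, and C6-C8 drops to a single bond.

As drawn, from left to right, this step is an addition of a singlet carbene to an alkene (cyclopropanation).

Now my questions. How high is the barrier of this one saddle point? What number does each kind of energy give for it? Where does the step end?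

I fix my reference now: the setting, unless another is named: electronic energy, ωB97M-V/def2-TZVP//B3LYP-D3(BJ)/def2-SVP, the gas phase, with a barrier measured from the separated molecules. On that footing the step has a barrier that comes to 6.6 kcal/mol above the separated molecules, in electronic energy at ωB97M-V/def2-TZVP//B3LYP-D3(BJ)/def2-SVP in the gas phase.

I move to the next kind of energy and include zero-point energy. Here I write down a barrier that comes to 7.9 kcal/mol above the separated molecules, in electronic energy with zero-point energy at ωB97M-V/def2-TZVP//B3LYP-D3(BJ)/def2-SVP in the gas phase.

Enthalpy is my next stop. The calculation places a barrier that comes to 7.2 kcal/mol above the separated molecules, in enthalpy at ωB97M-V/def2-TZVP//B3LYP-D3(BJ)/def2-SVP in the gas phase.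

Free energy comes next, and I take the harmonic form. I now have a barrier that comes to 20.5 kcal/mol above the separated molecules, in free energy (harmonic, 1 atm) at ωB97M-V/def2-TZVP//B3LYP-D3(BJ)/def2-SVP in the gas phase.

Then I change the treatment of the low modes. The treatment after Grimme gives each vibration an entropy between that of a harmonic oscillator and that of a free rotor, the softer the vibration the closer to the rotor, while zero-point energy and enthalpy stay harmonic. With it I note a barrier that comes to 20.4 kcal/mol above the separated molecules, in free energy (low modes after Grimme, 1 atm) at ωB97M-V/def2-TZVP//B3LYP-D3(BJ)/def2-SVP in the gas phase.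

The standard state is the last thing I change. I go back to the harmonic form and get a barrier that comes to 18.6 kcal/mol above the separated molecules, in free energy (harmonic, 1 M) at ωB97M-V/def2-TZVP//B3LYP-D3(BJ)/def2-SVP in the gas phase. With the Grimme treatment I reach a barrier that comes to 18.5 kcal/mol above the separated molecules, in free energy (low modes after Grimme, 1 M) at ωB97M-V/def2-TZVP//B3LYP-D3(BJ)/def2-SVP in the gas phase.

That settles the barrier for me, so I turn to where the step leads.

The step has a reaction energy that comes to -46.2 kcal/mol between the minima at the two ends of the path, in electronic energy at ωB97M-V/def2-TZVP//B3LYP-D3(BJ)/def2-SVP in the gas phase.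

I also record a reaction energy that comes to -49.1 kcal/mol between the minima at the two ends of the path, in electronic energy at B3LYP-D3(BJ)/def2-SVP in the gas phase.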